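What is the barrier of this step, and what margin do I keep when I turn to a further reaction of the same sort?

Start with the groups as drawn, in `[SiH3:1][CH2:4][CH2:9][F:6]>>[SiH3:1][F:6].[CH2:4]=[CH2:9]`. The left side is one open chain of four heavy atoms, Si1, C4, C9 and F6, in that order. A silyl group stands on C4, and a fluorine stands on the neighbouring carbon, C9. As drawn, from left to right, this step is a four-centre beta-elimination of a 2-substituted ethylsilane.

Take the reactant atom by atom. Si1 bears three hydrogens and one carbon, C4. C4 bears two hydrogens and is bonded to Si1 and to C9. C9 likewise bears two hydrogens and is bonded to C4 and F6. Both carbons are methylene groups, and the two-carbon unit carries no further substituent. F6 is a terminal atom, held by its single bond to C9. Si1 and F6 share no bond in the reactant: two carbons stand between them along the chain. The molecule is neutral, with no formal charge on any atom, and the same goes for both products. None of the three drawn molecules contains a ring.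

Now the changes. Four bonds are involved, all among these four labelled atoms, and every hydrogen stays on the atom that bears it. Si1-F6 forms, joining the two ends of the chain. Si1-C4 breaks. C9-F6 breaks. C4-C9 rises to a double bond. Two bonds break and one forms, so one molecule becomes two. The products are fluorosilane, in which Si1 now bears three hydrogens and F6, and ethene, in which C4 and C9 are joined by the new double bond and each carries its two hydrogens.

Both barriers count from the reactant at its lowest located minimum, at B3LYP-D3(BJ)/def2-SVP, with geometries and harmonic frequencies of that level, as an ideal gas at 298.15 K and 1 atm; in this class one molecule passes through the saddle point. Added here are the changes in zero-point energy and thermal enthalpy and the entropy term, which is minus the temperature times the change in entropy. 36.2 kcal/mol in electronic energy, 35.1 kcal/mol in free energy: a correction of -1.1 kcal/mol. In the 78 reactions counted for this class the median correction is -1.4 kcal/mol, four in five from -2.1 kcal/mol to -1.0 kcal/mol; here it lies inside that range. A margin of 0.7 kcal/mol around the electronic barrier less 1.4 kcal/mol took in at least four in five of these reactions: keep it for a further reaction. 36.2 kcal/mol less 1.4 kcal/mol leaves 34.8 kcal/mol; computed: 35.1 kcal/mol; the gap, 0.3 kcal/mol, lies inside the margin.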